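The forecaster could see the drawing and nothing behind it: the atoms, their connections, the bonds that change, the level and the medium, and no computed number at all. The drawing is `C[CH2:8][OH:9].COC[N:3]=[CH2:4]>>C[CH:8]=[O:9].COC[NH:3][CH3:4]`. The step drawn here, read from left to right, is an uncatalysed transfer of two hydrogens from an alcohol to an imine. Partner A is `C[CH2:8][OH:9]`, which bears O9, H8, C8 and H9, and partner B is `[CH2:4]=[N:3]COC`, which bears N3 and C4. In partner A, C8 carries H8 and O9, and O9 carries H9. In partner B, N3 and C4 share a double bond. Reading from left to right, H8-C4 and H9-N3 form; H8-C8 and O9-H9 break. C8-O9 rises to a double bond and C4-N3 drops to a single bond.

The drawing settles none of the rest. How high is the climb? How long are the changing bonds at the saddle point? Where on the path does that point stand?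

The forecaster reasoned that two strong bonds would have to stretch at once in a cyclic geometry with no catalyst to help. It judged that this demand should fix the height of the barrier despite a favourable energy balance. The forecaster pictured H8 roughly midway between C8 and C4. The forecaster reasoned that H8-C8 should stay a little shorter than H8-C4 because the step should be only slightly exothermic and the imine carbon a relatively hard hydride acceptor. The forecaster concluded that near-symmetric hydrogen positions and a small driving force should make the transition state central.

Is there a saddle point to speak of at all? The calculation locates one with a single imaginary frequency of 1229i cm-1. Along the path the bonds change in one stage.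

Now the height, and for that a convention has to be fixed: unless something else is named, barriers are counted from the separated molecules and given in enthalpy, in the gas phase, at ωB97M-V/def2-TZVP//B3LYP-D3(BJ)/def2-SVP. A preliminary figure is a barrier of 16.8 kcal/mol above the separated molecules, in electronic energy at B3LYP-D3(BJ)/def2-SVP in the gas phase. How is that figure built up from the two molecules? The 50.2 kcal/mol of electronic energy to distort partner A, the 12.0 kcal/mol of electronic energy to distort partner B and the electronic interaction energy of -45.4 kcal/mol between them add up to the barrier of 16.8 kcal/mol in electronic energy above the separated molecules at B3LYP-D3(BJ)/def2-SVP in the gas phase. The convention named above leads to a barrier of 25.7 kcal/mol above the separated molecules, in enthalpy at ωB97M-V/def2-TZVP//B3LYP-D3(BJ)/def2-SVP in the gas phase. The blind forecast of 36.0 kcal/mol for the barrier in enthalpy above the separated molecules at ωB97M-V/def2-TZVP//B3LYP-D3(BJ)/def2-SVP in the gas phase proved 10.3 kcal/mol too high. Across the whole step the calculation reports a reaction energy that comes to -11.2 kcal/mol between the separate, relaxed molecules of the two sides, in enthalpy at ωB97M-V/def2-TZVP//B3LYP-D3(BJ)/def2-SVP in the gas phase. At this level, the step is more exothermic than the forecaster expected.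

Next comes the geometry, one bond at a time. What of the bond that H8 leaves? The path opens with an H8-C8 distance of 1.11 Å at the reactant end of the path, and the optimised saddle point has an H8-C8 distance of 1.25 Å at the transition state. The forecast of 1.35 Å for H8-C8 proved 0.10 Å too long, which counts as a hit. And the bond that H8 comes to? The path closes with an H8-C4 distance of 1.11 Å at the product end of the path, and it passes through an H8-C4 distance of 1.53 Å at the transition state. The forecast of 1.40 Å for H8-C4 proved 0.13 Å too short. The other hydrogen needs checking too. Between O9 and N3, H9 stands with an O9-H9 distance of 1.30 Å and an H9-N3 distance of 1.19 Å.

Next, a measure of bonding has to be named: the charges are IAO charges and the bond orders are of Wiberg's kind, in the IAO basis, at B3LYP-D3(BJ)/def2-SVP. How far has each bond come? Take the two bonds at H8. H8-C4 has covered 34% of the way to its product bond order at the transition state, and H8-C8 has covered 36% of the way to its product bond order. Then the two bonds at H9. H9-N3 has covered 56% of the way to its product bond order, and O9-H9 has covered 56% of the way to its product bond order. What of the two bonds between heavy atoms? The saddle point carries a C8-O9 bond order of 1.25 and a C4-N3 bond order of 1.46. Over the whole set, the four forming and breaking bonds have made 45% of their change in bond order on average. The calculation adds a synchronicity of 0.84 at the transition state. As to where the saddle point stands on the path, the blind forecast that the transition state would be central holds: the transition state is central.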